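For the step `COC(=O)C[N:3]=[N+:8]=[N-:5].c1coc([C:1]#[CH:6])c1>>COC(=O)C[n:3]1[n:8][n:5][cH:6][c:1]1-c1ccco1`, how long are the forming bonds at the transition state, how far along the path does the transition state lie, and how high is the barrier?

The forecaster reasoned that the furan ring on C1 would push electron density onto C6. It expected the same ring to support developing positive character at C1. C1 carries the furan ring and C6 a hydrogen, while N3 carries the methylene group that leads to the ester. The forecaster mistook N5 for the more nucleophilic end of the azide and N3 for the more electrophilic end; in an azide the substituted nitrogen is the more nucleophilic and the terminal one the more electrophilic. It reasoned that pairing N5 with C6 would suit these charge demands, which does not follow, since on its own premises both atoms would be electron-rich. The forecaster expected N5-C6 to be somewhat shorter than N3-C1 at the transition state. It thought the ester group should have little direct effect on the barrier. The forecaster argued that the barrier would owe its height to the stabilisation of the product ring arriving only once both new bonds were largely formed. It expected the loss of conjugation between the furan ring and the alkyne at C1 to add slightly to that barrier. The forecaster compared the expected forming-bond lengths with those of the product and concluded that the transition state would be central.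

As drawn, from left to right, this step is a 1,3-dipolar cycloaddition of an azide to an alkyne. Partner A is `COC(=O)C[N:3]=[N+:8]=[N-:5]`, which bears N3, N5 and N8, and partner B is `[CH:6]#[C:1]c1ccco1`, which bears C1 and C6. Two bonds form: N3-C1 and N5-C6. N3, N8 and N5 stay linked, and C1 and C6 stay linked, so the product holds a ring of five atoms. The path runs in one stage.

The first point to settle is the distance between the reacting atoms at the saddle point. The optimised structure has N3-C1 measuring 2.26 Å at the transition state. The forecast of 2.30 Å for N3-C1 came out 0.04 Å too long, which counts as a hit. The second forming bond appears with N5-C6 measuring 2.09 Å. The forecast of 2.12 Å for N5-C6 came out 0.03 Å too long, which counts as a hit. The finished bonds give the scale for these distances. The calculation ends the path with N3-C1 measuring 1.37 Å at the product end of the path and N5-C6 measuring 1.36 Å.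

Next comes the bonding at the saddle point. By bond order is meant the Wiberg bond order in the IAO basis, by charge the IAO charge, at B3LYP-D3(BJ)/def2-SVP. The structure carries an N3-C1 bond order of 0.25 at the transition state and an N5-C6 bond order of 0.34. Three further bonds belong to the account: N3-N8 and N8-N5 in the azide chain, and C1-C6 in the alkyne. For these the saddle point has an N3-N8 bond order of 1.47, an N8-N5 bond order of 2.10 and a C1-C6 bond order of 2.44. Progress along the path is the share of the whole change in bond order that a forming bond has made at the saddle point. N3-C1 has made 20% of its change in bond order, and N5-C6 has made 24% of its change in bond order. The two forming bonds have made 22% of their change in bond order on average. At the transition state, N5-C6 and N3-C1 are about equally far along. The blind forecast that the transition state would be central does not hold: the saddle point is early.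

Energies come last. They divide into the price of reshaping each partner, the gain from their contact, the gap between the ends of the path, and the barrier. Unless the sentence names something else, read every energy as electronic energy at ωB97M-V/def2-TZVP on geometries from B3LYP-D3(BJ)/def2-SVP in the gas phase and every barrier as measured from the complex of the two partners. The first cost is 19.1 kcal/mol of electronic energy to distort partner A into its transition-state shape at B3LYP-D3(BJ)/def2-SVP in the gas phase. The second cost is 8.5 kcal/mol of electronic energy to distort partner B into its transition-state shape at B3LYP-D3(BJ)/def2-SVP in the gas phase. Their contact brings an electronic interaction energy of -17.2 kcal/mol between the two distorted partners at the transition state at B3LYP-D3(BJ)/def2-SVP in the gas phase. Between the ends of the path stands a reaction energy of -70.3 kcal/mol between the minima at the two ends of the path, in electronic energy at ωB97M-V/def2-TZVP//B3LYP-D3(BJ)/def2-SVP in the gas phase. A first figure for the climb is a barrier of 10.5 kcal/mol above the separated molecules, in electronic energy at B3LYP-D3(BJ)/def2-SVP in the gas phase. The figure that answers the question is a barrier of 22.8 kcal/mol above the complex of the two partners, in electronic energy at ωB97M-V/def2-TZVP//B3LYP-D3(BJ)/def2-SVP in the gas phase. The blind forecast of 26.5 kcal/mol for the barrier in electronic energy above the complex of the two partners at ωB97M-V/def2-TZVP//B3LYP-D3(BJ)/def2-SVP in the gas phase came out 3.7 kcal/mol too high.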